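In `C[CH3:2].C=[C:5](N)[N:3](C)O>>C[NH:3]O.C=[C:5](N)[CH2:2]C`, C5 carries a methylene end through its double bond, an amino group and N3, while N3 carries a methyl group and a hydroxyl group besides its bond to C5. C2 is a carbon of `C[CH3:2]`; it bears a methyl group and three hydrogens, one of them H2. Comparing the two sides of the drawing gives the bond changes: C5-C2 and N3-H2 form, while C2-H2 and N3-C5 break. Two bonds form and two break, all in the same step. In `C=[C:5](N)[CH2:2]C`, C5 keeps the methylene end and the amino group and carries C2, with its methyl group, in the place of N3. In `C[NH:3]O`, N3 keeps the methyl and hydroxyl groups and carries the former H2 in the place of C5. At the saddle point the reacting atoms form a ring of four atoms. The saddle point and the minima on both sides were optimised at B3LYP-D3(BJ)/def2-SVP in the gas phase, and every other level here is a single point on those structures. How high is the barrier, what reaction energy separates the two sides, and by how much do these numbers differ from level to level? Barriers are counted from the separated molecules; unless something else is named they are given in electronic energy, in the gas phase, at B3LYP-D3(BJ)/def2-SVP. For this exchange of bonds the calculation gives a barrier of 76.8 kcal/mol in electronic energy above the separated molecules at B3LYP-D3(BJ)/def2-SVP in the gas phase. Between the two sides stands a 3.7 kcal/mol reaction energy in electronic energy between the separate, relaxed molecules of the two sides at B3LYP-D3(BJ)/def2-SVP in the gas phase. The next level to take up uses the same basis set, and it yields a barrier of 83.4 kcal/mol in electronic energy above the separated molecules at B3LYP/def2-SVP//B3LYP-D3(BJ)/def2-SVP in the gas phase. Beside that barrier stands a 3.4 kcal/mol reaction energy in electronic energy between the separate, relaxed molecules of the two sides at B3LYP/def2-SVP//B3LYP-D3(BJ)/def2-SVP in the gas phase. Set against B3LYP-D3(BJ)/def2-SVP, B3LYP/def2-SVP//B3LYP-D3(BJ)/def2-SVP raises the barrier, counted from the separated molecules, by 6.6 kcal/mol, both in electronic energy in the gas phase. Another level then differs in both functional and basis set. Its single point yields a barrier of 81.6 kcal/mol in electronic energy above the separated molecules at M06-2X/def2-TZVP//B3LYP-D3(BJ)/def2-SVP in the gas phase. With that barrier comes a 1.1 kcal/mol reaction energy in electronic energy between the separate, relaxed molecules of the two sides at M06-2X/def2-TZVP//B3LYP-D3(BJ)/def2-SVP in the gas phase. Set against B3LYP-D3(BJ)/def2-SVP, M06-2X/def2-TZVP//B3LYP-D3(BJ)/def2-SVP raises the barrier, counted from the separated molecules, by 4.7 kcal/mol, both in electronic energy in the gas phase. The remaining level shares that basis set and has a functional of its own. Its single point on the same structures yields a barrier of 81.2 kcal/mol in electronic energy above the separated molecules at ωB97M-V/def2-TZVP//B3LYP-D3(BJ)/def2-SVP in the gas phase. With that barrier comes a 0.7 kcal/mol reaction energy in electronic energy between the separate, relaxed molecules of the two sides at ωB97M-V/def2-TZVP//B3LYP-D3(BJ)/def2-SVP in the gas phase. Set against B3LYP-D3(BJ)/def2-SVP, ωB97M-V/def2-TZVP//B3LYP-D3(BJ)/def2-SVP raises the barrier, counted from the separated molecules, by 4.3 kcal/mol, both in electronic energy in the gas phase.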